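How high is the barrier in each of the molecules on our board? Let us put them up and read them before we touch an energy. Here is `Fc1ccc(cc1C(F)(F)F)-c1oc[c:1]([NH:2][C:5](=[O:4])c2ccc(Nc3ccncn3)cc2)n1`, case A, and here is `[O:8]([CH2:9][C:11](=[O:12])[NH:10][c:6]1c(C#N)cncn1)c1ccc(/C=C/C(c2c[nH]c3c2cccc3)=O)cc1`, case B. Behind the energies and structures stands OrbMol v2, which is a neural network potential. We start with the moving part of case A, the bond C5-N2. N2 carries H2 and the oxazole carbon C1, and C5 carries O4 and a benzene ring, whose opposite end links through an amino nitrogen to a pyrimidine. In case B the moving part is C11-N10. N10 carries H10 and the pyrimidine carbon C6, whose ring neighbour bears a nitrile. C11 carries O12 and the methylene carbon C9, and C9 leads through the ether oxygen O8 to a benzene ring, then an alkene and a ketone, and finally an indole.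

What do we see in common? Each axis joins a carbonyl carbon to a nitrogen holding a hydrogen and an aromatic ring carbon, and in each that ring carbon sits beside a ring nitrogen. The step, each time, is a turn about the carbon-nitrogen bond in an N-aryl amide. The neighbours differ, though. The carbonyl carbon of case A is bonded to a benzene ring, that of case B to a saturated carbon, and an oxazole in case A stands where case B has a pyrimidine. Case B also offers H10 a partner on the carbonyl side, the ether oxygen O8, and we keep it in view.

We take case A now. Which neighbours hold the carbonyl oxygen? The side of O4 of case A is held by C1 in the form it leaves and by H2 in the form it reaches. Values are gas-phase electronic energy, counted from the starting minimum. On that footing we write down a 16.9 kcal/mol barrier for case A. One starting conformer of each molecule was followed. What happens along the axis itself? C5-N2 of case A goes from 1.37 Å in the form it leaves to 1.46 Å at the saddle point and to 1.39 Å in the form it reaches. N2-C1 of case A turns as well on the way. Where does the step finish? The step of case A ends 6.4 kcal/mol above its start. OrbMol v2 approximates ωB97M-V/def2-TZVPD.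

We move across the board to case B. The side of O12 of case B is held by H10 in the form it leaves and by C6 in the form it reaches. Its path passes through a saddle point 8.1 kcal/mol above the start for case B. The torsion angle O12-C11-N10-H10 of case B moves from about 20° through 117° at the saddle to about 175°. The torsion O12-C11-N10-C6 of case B goes from about -160° in the form it leaves to -89° in the transition state and to about 5° in the form it reaches. C11-N10 of case B reads 1.45 Å at the saddle point, against 1.40 Å in the form it leaves and 1.39 Å in the form it reaches. How does the nitrogen respond at the top? The sum of the three bond angles at N10 of case B reads about 355° at the saddle, against 360° in the form it leaves and 359° in the form it reaches. C11-O12 of case B goes from 1.20 Å in the form it leaves to 1.19 Å at the saddle and to 1.20 Å in the form it reaches. C11-C9 of case B is 1.53 Å at all three points. What becomes of H10 and the ether oxygen? The distance H10···O8 of case B is 3.7 Å in the form it leaves, 2.8 Å in the transition state and 2.1 Å in the form it reaches. A turn about C6-N10 of case B comes with the motion. The end minus the start of case B comes to 0.0 kcal/mol, and the two count as level. A single way over the top was computed for each molecule, and more may exist.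

Now we set the cases side by side on the board. From case B to case A the barrier goes up by 8.8 kcal/mol. We look back once at the drawings, at the fluorinated benzene ring and the oxazole of case A, and at the nitrile, the ether and the indole of case B. The molecules differ in more than the groups next to the axis.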